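`[H]/N=C/O[CH2:9][C:4]#[N:2]`

C9-N2 has to be made and C9-C4 broken in `[H]/N=C/O[CH2:9][C:4]#[N:2]>>[H]/N=C/O[CH2:9][N+:2]#[C-:4]`. The steps of one class all share one pattern of changing bonds between the same elements; in this step a carbon-nitrogen bond forms and a carbon-carbon bond breaks; the members are steps that start from one molecule, taken from two public data sets and computed anew. For the class it counts which bonds change and which of them share an atom, nothing else in the molecule; no member has more than 10 non-hydrogen atoms. The reactant is a small open-chain molecule with no formal charge on any atom. Its reacting end is a chain of three atoms: C9, C4, N2. C9 is a methylene carbon with two hydrogens, and its remaining two bonds go to the oxygen of an imidate unit and to C4. C4 carries no hydrogen; it has a single bond to C9 and a triple bond to N2, and these two atoms are the cyano group. N2 is the terminal atom of the chain and has no other neighbour. The oxygen links C9 to the imidate carbon, which bears one hydrogen and a double bond to a nitrogen carrying a hydrogen of its own. The unit that changes its point of attachment is C9 with its two hydrogens and the whole imidate unit, and the new point of attachment lies one atom along, on N2 of the same cyano group. Reactant and product are isomers. The product is an isocyanide: C9 now bears N2, which carries a formal positive charge, and C4, now terminal, carries a formal negative charge. Measured from the minimum at the reactant end of the path, the two barriers share one level, B3LYP-D3(BJ)/def2-SVP in the gas phase, which also gave geometries and harmonic frequencies; in this class one molecule passes through the saddle point. The energy that vibrations keep at absolute zero, the zero-point energy, differs between starting point and saddle point: that difference is added to the electronic barrier. For this step the calculation gives 60.5 kcal/mol in electronic energy and 58.6 kcal/mol with zero-point energy: its correction is -1.9 kcal/mol. 250 of this class's steps give a median correction of -2.1 kcal/mol; their middle four fifths span -3.1 kcal/mol to -1.7 kcal/mol; the step told here lies inside that range. With 2.1 kcal/mol taken off, the electronic barrier met the barrier with zero-point energy within 1.0 kcal/mol in at least four of five counted steps; the same serves for a further step of the class. Tried on this step: 60.5 kcal/mol with 2.1 kcal/mol taken off comes to 58.4 kcal/mol; the calculation gives 58.6 kcal/mol: 0.2 kcal/mol off, inside the margin.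

How often such an estimate holds was counted on some computed cases of the class; for further cases it may hold less often.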